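The question is what two orientations are open when `CCC=[N+]=[N-]` adds to `CC#CC(OC)OC`, and how high the barrier of each one comes out. Start with the labelled partners, `CC[CH:5]=[N+:7]=[N-:1]` and `COC(OC)[C:3]#[C:4]C`. In the diazo compound the terminal carbon C5 bears an ethyl group and one hydrogen. C5 is joined to the central nitrogen N7, and N7 is joined to the terminal nitrogen N1. In the alkyne the two reacting carbons carry different groups: C3 bears the dimethyl acetal group and C4 bears a methyl group. Either end of the triple bond can take C5, and N1 then takes the other end, so two paths open.

Path 1 is `CC[CH:5]=[N+:7]=[N-:1].COC(OC)[C:3]#[C:4]C>>CC[C@@H:5]1[N:7]=[N:1][C:3](C(OC)OC)=[C:4]1C`. Here C5-C4 forms and N1-C3 forms. The methyl-bearing ring carbon is then bonded to C5, and the acetal-bearing ring carbon is bonded to N1. Path 2 is `CC[CH:5]=[N+:7]=[N-:1].COC(OC)[C:3]#[C:4]C>>CC[C@H:5]1[N:7]=[N:1][C:4](C)=[C:3]1C(OC)OC`. Here C5-C3 forms and N1-C4 forms, and the two groups have swapped places in the ring. On each path C5-N7 drops to a single bond and the triple bond C3-C4 ends as a double bond. Each product is a five-membered ring.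

The forecaster reasoned that C5 would be the nucleophilic end of the diazo compound and that N1 would mainly follow. It argued that the acetal group would pull electron density through its two oxygens. It reasoned that this pull would make C4 the better acceptor for C5. It judged that the methyl group on C4 would be the weaker influence. The forecaster thought that bringing C5 and its ethyl group up to C3 and its acetal group would be the worse approach. The forecaster expected that the small nitrogen end would tolerate the acetal group easily. The forecaster expected that C5 would bond to C4 and N1 to C3, and that path 1 would have the lower barrier. It guessed a size for the gap between the two barriers as well.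

Energies are given in electronic energy at ωB97M-V/def2-TZVP//B3LYP-D3(BJ)/def2-SVP in the gas phase and a barrier is counted from the separated molecules, unless something else is named. On the order of the two barriers, the blind forecast that path 1 would have the lower barrier does not hold: the barrier in electronic energy above the separated molecules at ωB97M-V/def2-TZVP//B3LYP-D3(BJ)/def2-SVP in the gas phase on path 2, 12.3 kcal/mol, is lower than that on path 1, 14.9 kcal/mol. The blind forecast of 1.5 kcal/mol for the gap by which path 1 would lie below the other, both barriers taken in electronic energy above the separated molecules at ωB97M-V/def2-TZVP//B3LYP-D3(BJ)/def2-SVP in the gas phase, came out 4.1 kcal/mol too large.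

Next comes the state of the two forming bonds at each saddle point, where the reacting atoms C5, N7, N1 and the two alkyne carbons form a ring of five atoms. Bond orders are Wiberg bond orders in the IAO basis, at B3LYP-D3(BJ)/def2-SVP. On the first orientation, C5-C4 has covered 29% of the way to its product bond order at the transition state of path 1, and N1-C3 has covered 22% of the way to its product bond order. For the second orientation, C5-C3 has covered 27% of the way to its product bond order at the transition state of path 2, and N1-C4 has covered 21% of the way to its product bond order. The transition state is early in both paths. The two paths are about the same in the mean share of their change in bond order that the two forming bonds have made and the synchronicity, all at the transition state.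

Setting the two barriers side by side, path 2 is favoured over path 1, of the paths computed, and the barrier in electronic energy above the separated molecules at ωB97M-V/def2-TZVP//B3LYP-D3(BJ)/def2-SVP in the gas phase of path 1 lies 2.6 kcal/mol above that of path 2. Turning to the two products, the reaction energy in electronic energy between the separate, relaxed molecules of the two sides at ωB97M-V/def2-TZVP//B3LYP-D3(BJ)/def2-SVP in the gas phase on path 1, -60.2 kcal/mol, is higher than that on path 2, -61.7 kcal/mol. A second reading of the barriers comes from the method of the geometries: the barrier in electronic energy above the separated molecules at B3LYP-D3(BJ)/def2-SVP in the gas phase on path 1, 11.9 kcal/mol, is higher than that on path 2, 8.4 kcal/mol.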